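A forecaster had the drawn structures and the list of bonds that change. It saw no energy and no length from any calculation. The reaction as drawn is `c1(NC(N2CCOCC2)=S)c(c2ccccc2s1)[C@@]([NH+:4]1CCCC1)([O-:5])OCC(F)(F)F.[nH:6]1[c:7](=[O:3])cccc1>>C1COCCN1C(Nc1c([C@@](OCC(F)(F)F)([N:4]2CCCC2)[OH:5])c2c(s1)cccc2)=S.c1c[c:7]([OH:3])[n:6]cc1`.

The change drawn is a proton relay by way of 2-pyridone which converts a zwitterionic tetrahedral adduct into the neutral one.

The substrate has a tetrahedral carbon that bears a trifluoroethoxy group, a benzothiophene with a morpholine thiourea on it, O5 and N4. As drawn, O5 carries the negative charge. N4 is a ring nitrogen that carries the positive charge and H4. In the pyridone, N6 bears H6 and C7 bears O3. O5-H6 and H4-O3 form, N4-H4 and N6-H6 break, and O3-C7 falls to a single bond.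

The forecaster reasoned that a charge-separated adduct should be poorly stabilised in the gas phase. It reasoned that such an adduct should give way readily to neutral partners, even at some cost for moving the pyridone to its hydroxy tautomer. The forecaster judged the ammonium to be a strong acid with its proton pointed at O3. The alkoxide should be a strong base, somewhat tempered by the trifluoroethoxy group and the neighbouring ammonium. The reactants should therefore lie in a shallow basin, and their pre-organised geometry should call for little heavy-atom motion. The forecaster expected the barrier to be mostly the cost of a slight compression of the ring and of the initial proton motion. The forecaster reasoned that the alkoxide should pull hard on H6 since the step should release energy. It expected H6 to be roughly shared at the transition state, and it expected H6 to sit slightly nearer to N6 than to O5.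

The origin of the energies and geometries is OrbMol v2 (a neural network potential). Barriers start from the reactant-side minimum, in gas-phase electronic energy; at the reactant end the molecules form one complex.

The step as a whole comes with a reaction energy that comes to -0.7 kcal/mol from start to end of the path, with the products together as one complex. For the climb itself, the calculation gives a barrier of 5.2 kcal/mol. The blind guess of 3.0 kcal/mol for the barrier came out 2.2 kcal/mol too low. The start is one located arrangement of the partners, in one conformer, which need not be the lowest.

Now the geometry, beginning with the proton H4 between N4 and O3. The bond orders are Wiberg values, taken from GFN2-xTB. Around H4 the saddle point shows N4-H4 with a bond order of 0.69 in the transition state and H4-O3 with a bond order of 0.19. In the pyridone ring the same structure has O3-C7 with a bond order of 1.37. In lengths, the reactant side has N4-H4 of length 1.04 Å at the start of the path, and the saddle point has N4-H4 at 1.10 Å at the saddle point. The computed saddle point also has H4-O3 at 1.49 Å at the transition state, against H4-O3 at 1.00 Å at the path's end.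

Then the proton H6, between N6 and O5. Its two bonds appear in the optimised saddle point as N6-H6 with a bond order of 0.37 in the transition state and O5-H6 with a bond order of 0.50. On the nitrogen side, the reactant side has N6-H6 measuring 1.05 Å at the reactant end, and the saddle point has N6-H6 of length 1.34 Å at the saddle. The forecast of 1.22 Å for N6-H6 came out 0.12 Å too short.

On the oxygen side, the product has an O5-H6 distance of 1.00 Å at the product end, and the saddle point has O5-H6 measuring 1.15 Å at the transition state. The forecast of 1.28 Å for O5-H6 lay 0.13 Å too long. The potential aims to copy ωB97M-V in def2-TZVPD. To match DFT on steps of this kind, the energy of the saddle point was lowered by three tenths of a kcal/mol. Electronic energies contain no zero-point energy, and a hydrogen moves in this step. Not drawn is a hydrogen bond at all three points, from a hydrogen on nitrogen of the substrate to O5.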